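`C=C[C:8](C(=O)OC)=[N+:3]=[N-:6].CCOC[C:7]#[CH:2]`

The diazo carbon C8 of `C=C[C:8](C(=O)OC)=[N+:3]=[N-:6]` carries two groups besides the nitrogen chain: a vinyl group and a methyl ester group. The chain runs from C8 through N3, the formally positive nitrogen, to N6, the formally negative terminal nitrogen. The second reactant, `CCOC[C:7]#[CH:2]`, is a terminal alkyne: C2 bears a hydrogen, and C7 bears a methylene group linked through oxygen to an ethyl group. The step as drawn is `C=C[C:8](C(=O)OC)=[N+:3]=[N-:6].CCOC[C:7]#[CH:2]>>C=C[C@@:8]1(C(=O)OC)[N:3]=[N:6][C:7](COCC)=[CH:2]1`. The step drawn here, read from left to right, is a 1,3-dipolar cycloaddition of a diazo compound to an alkyne.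

Two bonds form, C8-C2 and N6-C7. C8-N3 drops to a single bond, and C2-C7, drawn as a triple bond in the alkyne, is drawn as a double bond in the ring. The product `C=C[C@:8]1(C(=O)OC)[CH:2]=[C:7](COCC)[N:6]=[N:3]1` has a five-membered ring of three carbons and two nitrogens. The vinyl group and the ester group stay on C8, the hydrogen stays on C2, and the ethoxymethyl group stays on C7.

Energies are given in electronic energy at B3LYP-D3(BJ)/def2-SVP in the gas phase and a barrier is counted from the complex of the two partners, unless something else is named. The bond orders are of Wiberg's kind, in the IAO basis and the charges are IAO charges. Where on the path does the transition state lie? The transition state comes at 36% of the stretch of the path in which the bonds change. Looking at C8-C2 and N6-C7, the point at 36% of the stretch of the path in which the bonds change has an electronic energy at B3LYP-D3(BJ)/def2-SVP in the gas phase of 21.6 kcal/mol above the complex of the two partners, with 2.21 Å for C8-C2 (bond order 0.30), 2.19 Å for N6-C7 (0.31). At the transition state the reacting atoms form a ring of five atoms, and the arrangement is s-trans: the carbonyl group on C8 has its oxygen on the side of its bond to C8 away from the double bond C8-N3. How high is the barrier? The computed profile has a barrier that comes to 21.6 kcal/mol in electronic energy above the complex of the two partners at B3LYP-D3(BJ)/def2-SVP in the gas phase. Beside it stands a barrier that comes to 23.1 kcal/mol in electronic energy above the complex of the two partners at ωB97M-V/def2-TZVP//B3LYP-D3(BJ)/def2-SVP in the gas phase. How far have the forming bonds come in bond order at the transition state? The two forming bonds have made 30% of their change in bond order at the transition state, on average: by that measure (under 40% early, over 60% late) it is early; where it lies on the way, in per cent of the stretch, is another measure. The path runs in one stage.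

Beyond the barrier, the bonds to read are again C8-C2 and N6-C7, and the point at 95% of the stretch of the path in which the bonds change has an electronic energy at B3LYP-D3(BJ)/def2-SVP in the gas phase of 19.7 kcal/mol below the complex of the two partners, with 1.58 Å for C8-C2 (bond order 0.94), 1.56 Å for N6-C7 (0.97). At 95% of that stretch the path is not yet at its end: the energy there lies 13.2 kcal/mol above the minimum at the product end of the path. The calculation gives a -32.9 kcal/mol reaction energy in electronic energy between the minima at the two ends of the path at B3LYP-D3(BJ)/def2-SVP in the gas phase.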